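`Cl[C:3]([CH+]/[CH:4]=[CH:1]/[Cl:6])=[CH2:7]`

A: One bond has to be made, C7-C1, and nothing breaks as drawn. C7-C3 drops to a single bond, and so does C4-C1.

B: Draw it for me.

A: Here is the step: `Cl[C:3]([CH+]/[CH:4]=[CH:1]/[Cl:6])=[CH2:7]>>Cl[C+:3]1C=[CH:4][C@@H:1]([Cl:6])[CH2:7]1`.

B: Where does the charge stand on each side?

A: The reactant has the formal positive charge on the unlabelled carbon between C3 and C4. The product has it on C3, and a double bond now joins that unlabelled carbon to C4. C3 keeps its chlorine and C1 keeps Cl6. The methylene end C7 is joined to C1, so a ring closes. The product `Cl[C+]1C=C[C@@H](Cl)C1` holds a five-membered ring.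

B: What do we call this?

A: As drawn, from left to right, this step is a 4 pi electrocyclic ring closure of a pentadienyl cation.

B: How high is the climb to the saddle point? From where do we count it? Does the answer move with the level, or with the medium?

A: Take the convention: unless something else is named, an energy here is an electronic energy at ωB97M-V/def2-TZVP on geometries from B3LYP-D3(BJ)/def2-SVP in the gas phase, and a barrier is counted from the reactant at its lowest located minimum. On that convention the calculation finds a barrier in electronic energy above the reactant at its lowest located minimum at ωB97M-V/def2-TZVP//B3LYP-D3(BJ)/def2-SVP in the gas phase that comes to 11.8 kcal/mol.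

B: The path has a minimum of its own at the reactant end. What do we get if we count from there?

A: Counted that way, the step has a barrier in electronic energy above the minimum at the reactant end of the path at ωB97M-V/def2-TZVP//B3LYP-D3(BJ)/def2-SVP in the gas phase that comes to 3.7 kcal/mol.

B: Now keep the structures and vary the level.

A: On the geometries optimised at B3LYP-D3(BJ)/def2-SVP, the saddle point's and those of the minima on both sides, the barrier in electronic energy above the reactant at its lowest located minimum in the gas phase comes to 14.3 kcal/mol at B3LYP-D3(BJ)/def2-SVP, 15.3 kcal/mol at B3LYP/6-31G(d), 12.5 kcal/mol at M06-2X/6-31G(d), 11.8 kcal/mol at PBE0-D3(BJ)/def2-TZVP and 11.8 kcal/mol at ωB97M-V/def2-TZVP.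

B: And each one against the level of the geometries?

A: Set against B3LYP-D3(BJ)/def2-SVP, B3LYP/6-31G(d)//B3LYP-D3(BJ)/def2-SVP moves the barrier, counted from the reactant at its lowest located minimum, by 1.0 kcal/mol, which counts as about the same, both in electronic energy in the gas phase. Next, set against B3LYP-D3(BJ)/def2-SVP, M06-2X/6-31G(d)//B3LYP-D3(BJ)/def2-SVP lowers the barrier, counted from the reactant at its lowest located minimum, by 1.8 kcal/mol, both in electronic energy in the gas phase. The remaining comparison is this one: set against B3LYP-D3(BJ)/def2-SVP, PBE0-D3(BJ)/def2-TZVP//B3LYP-D3(BJ)/def2-SVP lowers the barrier, counted from the reactant at its lowest located minimum, by 2.5 kcal/mol, both in electronic energy in the gas phase.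

B: What about a surrounding medium?

A: Going from the gas phase to a conductor-like polarizable continuum model of acetonitrile at B3LYP-D3(BJ)/def2-SVP, in electronic energy, lowers the barrier, counted from the reactant at its lowest located minimum, by 1.2 kcal/mol.

B: And the other model of that medium?

A: Going from the gas phase to the SMD (solvation model based on density) continuum model of acetonitrile at B3LYP-D3(BJ)/def2-SVP, in electronic energy, lowers the barrier, counted from the reactant at its lowest located minimum, by 1.8 kcal/mol.

B: Then the second medium.

A: Going from the gas phase to a conductor-like polarizable continuum model of toluene at B3LYP-D3(BJ)/def2-SVP, in electronic energy, moves the barrier, counted from the reactant at its lowest located minimum, by 0.8 kcal/mol, which counts as about the same. Alongside it, going from the gas phase to the SMD (solvation model based on density) continuum model of toluene at B3LYP-D3(BJ)/def2-SVP, in electronic energy, lowers the barrier, counted from the reactant at its lowest located minimum, by 1.5 kcal/mol.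

B: Where does the step lead?

A: The step has a -21.1 kcal/mol reaction energy in electronic energy between the minima at the two ends of the path at B3LYP-D3(BJ)/def2-SVP in the gas phase. It has a -26.3 kcal/mol reaction energy in electronic energy between the minima at the two ends of the path at ωB97M-V/def2-TZVP//B3LYP-D3(BJ)/def2-SVP in the gas phase.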